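`CN(C[CH:9]=[CH2:2])[CH:6]([OH:8])[OH:5]`

Two bonds have to be made, C2-H5 and C9-O8, and two have to be broken, O5-H5 and C6-O8. The reactant `CN(C[CH:9]=[CH2:2])[CH:6]([OH:8])[OH:5]` holds both partners of the exchange in one molecule. C6 carries two hydroxyl groups, that of O8 and that of O5 with H5 on it, and is bonded to the nitrogen. The same nitrogen bears a methyl group and an allyl group, whose terminal alkene is C9-C2. In the product `CN(C[CH:9]([OH:8])[CH3:2])[CH:6]=[O:5]` the hydroxyl group of O8 sits on C9 and the former H5 sits on C2, which has become a methyl carbon. C9-C2 drops to a single bond. C6-O5 rises to a double bond, so that C6 ends as the carbon of a formyl group on nitrogen. The atoms whose bonds change are C2, H5, O5, C6, O8 and C9, and at the saddle point the reacting atoms form a ring of six atoms.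

The saddle point and the minima on both sides of it were optimised at B3LYP-D3(BJ)/def2-SVP in the gas phase. Each of the other levels enters as a single-point energy on these structures. Three questions are open. What does the dispersion term do to the barrier? What does each of the two levels with the triple-zeta basis set do to it? How high is the barrier at each level?

An energy needs its convention before it can be read: barriers are counted from the minimum at the reactant end of the path; unless something else is named they are given in electronic energy, in the gas phase, at B3LYP-D3(BJ)/def2-SVP.

The dispersion term is taken by itself: at B3LYP-D3(BJ)/def2-SVP, in electronic energy, the D3(BJ) dispersion term moves the barrier, counted from the minimum at the reactant end of the path, by 1.0 kcal/mol, which counts as about the same. Next come the two other levels, each reached from the level of the geometry. In the calculation, going from B3LYP-D3(BJ)/def2-SVP to M06-2X/def2-TZVP//B3LYP-D3(BJ)/def2-SVP, in electronic energy in the gas phase, raises the barrier, counted from the minimum at the reactant end of the path, by 9.1 kcal/mol. For the remaining level, going from B3LYP-D3(BJ)/def2-SVP to ωB97M-V/def2-TZVP//B3LYP-D3(BJ)/def2-SVP, in electronic energy in the gas phase, raises the barrier, counted from the minimum at the reactant end of the path, by 4.8 kcal/mol.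

The barriers themselves are set side by side for this one saddle point: keeping the structures of the saddle point and of the minima on both sides as B3LYP-D3(BJ)/def2-SVP gave them, the barrier in electronic energy above the minimum at the reactant end of the path in the gas phase is 52.1 kcal/mol at B3LYP-D3(BJ)/def2-SVP, 53.1 kcal/mol at B3LYP/def2-SVP, 61.2 kcal/mol at M06-2X/def2-TZVP and 56.9 kcal/mol at ωB97M-V/def2-TZVP.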